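`C/[N:8]=[C:3](C)/[CH:2]=[C:4](/C#N)[CH3:5]`

C5 is a methyl carbon on C4, and C4 also bears a cyano group. C4 is joined through C2 to C3, which bears a second methyl group. C3 is double-bonded to N8, and N8 carries a third methyl group. The step as drawn is `C/[N:8]=[C:3](C)/[CH:2]=[C:4](/C#N)[CH3:5]>>C[NH:8]/[C:3](C)=[CH:2]\[C:4](C#N)=[CH2:5]`. The step drawn here, read from left to right, is a [1,5] sigmatropic shift of hydrogen from a methyl group, cis to the imine carbon and facing the lone pair of nitrogen, to the nitrogen of a 1-azadiene, giving a dienamine. H5-C5 breaks and H5-N8 forms, while C3-N8 drops to a single bond and C2-C3 rises to a double bond; C4-C2 drops to a single bond and C5-C4 rises to a double bond.

From these structures one would expect no intermediate to be possible. The forecaster reasoned that the hydrogen should move in a single event, so the path should run in one stage through one transition state. The forecaster reasoned that the cyano group should pull electron density from the chain, and that the hydrogen on C5 should become more acidic in character. N8 should be a much better acceptor of the hydrogen than a carbon would be. The forecaster concluded that both features should bring the barrier somewhat below that of a shift along a carbon chain. The forecaster judged the step to be roughly thermoneutral or mildly uphill, which should keep the transition state near the middle of the path. A central transition state would then hold H5 roughly midway, and H5-C5 should stretch slightly ahead of the forming H5-N8.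

Unless something else is named, an energy here is an electronic energy at B3LYP-D3(BJ)/def2-SVP in the gas phase and a barrier is counted from the minimum at the reactant end of the path. Bond orders are Wiberg bond orders in the IAO basis. The atoms to look at on the climb are H5, C5 and N8. Once 4% of the stretch of the path in which the bonds change lies behind, the electronic energy at B3LYP-D3(BJ)/def2-SVP in the gas phase has come to 8.7 kcal/mol above the minimum at the reactant end of the path; H5-N8 measures 1.91 Å (bond order 0.06), H5-C5 measures 1.10 Å (0.88).

Where does the transition state lie? The transition state comes at 45% of the stretch of the path in which the bonds change. The blind forecast that the transition state would be central holds: the two forming and breaking bonds have made 51% of their change in bond order at the transition state, on average: by that measure (under 40% early, over 60% late) it is central; where it lies on the way, in per cent of the stretch, is another measure.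

How do H5-C5 and H5-N8 stand at the transition state? At the transition state, H5-C5 and H5-N8 are about equally far along. H5-C5 has made half of its change by 44% of the stretch of the path in which the bonds change, and H5-N8 has made half of its change by 45% of that stretch. The blind forecast that H5-C5 would change before H5-N8 along the path stays open: the calculation does not settle it.

Now the shape of the profile. The forecast that the path would run in one stage holds: the path has a single stage.

For the height of the transition state, the calculation has a 27.7 kcal/mol barrier above the minimum at the reactant end of the path, in electronic energy at ωB97M-V/def2-TZVP//B3LYP-D3(BJ)/def2-SVP in the gas phase. Along the path itself the climb comes out as a 23.3 kcal/mol barrier above the minimum at the reactant end of the path, in electronic energy at B3LYP-D3(BJ)/def2-SVP in the gas phase. The blind forecast of 30.0 kcal/mol for the barrier in electronic energy above the minimum at the reactant end of the path at B3LYP-D3(BJ)/def2-SVP in the gas phase turned out 6.7 kcal/mol too high.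

H5-N8 and H5-C5 are again the bonds to look at on the descent. Once 96% of the stretch of the path in which the bonds change lies behind, the electronic energy at B3LYP-D3(BJ)/def2-SVP in the gas phase has come to 7.2 kcal/mol above the minimum at the reactant end of the path; H5-N8 measures 1.02 Å (bond order 0.83), H5-C5 measures 1.90 Å (0.06). The path goes on beyond the point at 96% of that stretch: the energy there is still 6.2 kcal/mol above the minimum at the product end of the path. The step has a reaction energy that comes to 1.0 kcal/mol between the minima at the two ends of the path, in electronic energy at B3LYP-D3(BJ)/def2-SVP in the gas phase.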